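How high is the barrier of the step `C[Si:4](C)(C)[C@H:2]1[CH:1]=[CH:5][CH:3]=[C:7]1C(=O)C(F)(F)F>>C[Si:4](C)(C)[C@@:7]1(C(=O)C(F)(F)F)[CH:2]=[CH:1][CH:5]=[CH:3]1`, and how far does that number differ from one level of theory to the next?

The bond Si4-C7 has to be made and the bond Si4-C2 has to be broken. In the reactant the trimethylsilyl group stands on C2, the saturated carbon of the five-membered ring. C2 is bonded to C7 in that ring, and C7 bears the trifluoroacetyl group, so the silicon passes to the neighbouring ring atom. In the product C7 carries both the silyl group and the trifluoroacetyl group, and C2 keeps its hydrogen. The double bonds of the ring change places: C2-C1 rises to a double bond, C3-C5 rises to a double bond, C7-C3 drops to a single bond and C5-C1 drops to a single bond. The step drawn here, read from left to right, is a [1,5]-sigmatropic shift of a silyl group around a cyclopentadiene ring.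

The saddle point and the minima on both sides were optimised at B3LYP-D3(BJ)/def2-SVP in gas phase, and every other level named below is a single point on those structures. The transition state is s-trans: the non-reacting carbonyl group on C7 has its oxygen on the side of its bond to C7 away from the double bond C7-C3. What barrier does each level give? What reaction energy does each give? And how far does each other level shift the barrier from the value of the optimisation level?

Energies are given in electronic energy at B3LYP-D3(BJ)/def2-SVP in the gas phase, unless something else is named, and a barrier is counted from the reactant at its lowest located minimum. For the shift of Si4 from C2 to C7, the calculation finds a barrier of 16.3 kcal/mol in electronic energy above the reactant at its lowest located minimum at B3LYP-D3(BJ)/def2-SVP in the gas phase. Changing the basis set alone yields a barrier of 16.9 kcal/mol in electronic energy above the reactant at its lowest located minimum at B3LYP-D3(BJ)/def2-TZVP//B3LYP-D3(BJ)/def2-SVP in the gas phase. That basis set with a different functional, on the same geometries, yields a barrier of 13.4 kcal/mol in electronic energy above the reactant at its lowest located minimum at M06-2X/def2-TZVP//B3LYP-D3(BJ)/def2-SVP in the gas phase. A third functional on that basis set yields a barrier of 14.2 kcal/mol in electronic energy above the reactant at its lowest located minimum at ωB97M-V/def2-TZVP//B3LYP-D3(BJ)/def2-SVP in the gas phase. The last level changes functional and basis set at once and yields a barrier of 16.7 kcal/mol in electronic energy above the reactant at its lowest located minimum at ωB97X-D/6-311+G(d,p)//B3LYP-D3(BJ)/def2-SVP in the gas phase.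

Now the reaction energies. For the product `C[Si](C)(C)C1(C(=O)C(F)(F)F)C=CC=C1` against the reactant `C[Si](C)(C)[C@H]1C=CC=C1C(=O)C(F)(F)F`, the calculation arrives at a reaction energy of 7.2 kcal/mol in electronic energy between the separate, relaxed molecules of the two sides at B3LYP-D3(BJ)/def2-SVP in the gas phase. Changing the basis set alone yields a reaction energy of 7.7 kcal/mol in electronic energy between the separate, relaxed molecules of the two sides at B3LYP-D3(BJ)/def2-TZVP//B3LYP-D3(BJ)/def2-SVP in the gas phase. The second functional yields a reaction energy of 5.1 kcal/mol in electronic energy between the separate, relaxed molecules of the two sides at M06-2X/def2-TZVP//B3LYP-D3(BJ)/def2-SVP in the gas phase. The third functional yields a reaction energy of 4.7 kcal/mol in electronic energy between the separate, relaxed molecules of the two sides at ωB97M-V/def2-TZVP//B3LYP-D3(BJ)/def2-SVP in the gas phase. The last level yields a reaction energy of 6.1 kcal/mol in electronic energy between the separate, relaxed molecules of the two sides at ωB97X-D/6-311+G(d,p)//B3LYP-D3(BJ)/def2-SVP in the gas phase.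

That leaves the shifts of the barrier, taken in the same sequence. For the change of basis set alone, in electronic energy in the gas phase, the change from B3LYP-D3(BJ)/def2-SVP to B3LYP-D3(BJ)/def2-TZVP//B3LYP-D3(BJ)/def2-SVP moves the barrier, counted from the reactant at its lowest located minimum, by 0.6 kcal/mol, which counts as about the same. With the second functional, in electronic energy in the gas phase, the change from B3LYP-D3(BJ)/def2-SVP to M06-2X/def2-TZVP//B3LYP-D3(BJ)/def2-SVP lowers the barrier, counted from the reactant at its lowest located minimum, by 3.0 kcal/mol. With the third functional, in electronic energy in the gas phase, the change from B3LYP-D3(BJ)/def2-SVP to ωB97M-V/def2-TZVP//B3LYP-D3(BJ)/def2-SVP lowers the barrier, counted from the reactant at its lowest located minimum, by 2.2 kcal/mol. For the last level, in electronic energy in the gas phase, the change from B3LYP-D3(BJ)/def2-SVP to ωB97X-D/6-311+G(d,p)//B3LYP-D3(BJ)/def2-SVP moves the barrier, counted from the reactant at its lowest located minimum, by 0.3 kcal/mol, which counts as about the same.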